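Groups at the reacting atoms, read off `FC(F)(F)C(F)(F)[C:1](CCC/[CH:9]=[CH:4]/[CH:8]=[CH2:5])=[CH2:6]>>FC(F)(F)C(F)(F)[C@:1]12CCC[C@@H:9]1[CH:4]=[CH:8][CH2:5][CH2:6]2`: C1 carries a pentafluoroethyl group and the start of a chain of three methylene units, and its double-bond partner C6 is a bare methylene end. As drawn, from left to right, this step is an intramolecular Diels-Alder reaction. Note to self: the reactant is one open chain holding both partners. One partner is the alkene of C1 and C6, with two substituents on C1 and none on C6. The other is the diene, four carbons in a row: C9, C4, C8, C5. C9 and C4 share one double bond, C8 and C5 the other, and C5 is a second methylene end. C4 and C8 each bear one hydrogen. So does C9, whose remaining substituent is the other end of the three-methylene chain. No fluorine stands on any of the six reacting carbons; the pentafluoroethyl group hangs from C1 through its difluoromethylene carbon.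

Two bonds form: C5-C6 forms between the two methylene ends, and C9-C1 forms between the two carbons that carry the chain. C1-C6 drops to a single bond, C5-C8 drops to a single bond, C4-C9 drops to a single bond, and C4-C8 rises to a double bond. The product is bicyclic: a new six-membered ring of C1, C6, C5, C8, C4 and C9, with its one double bond at C4-C8, and a new five-membered ring of C1, C9 and the three chain methylenes. C1 now is a quaternary carbon bearing the pentafluoroethyl group, C9 bears one hydrogen, and both are stereocentres as drawn.

Both barriers are electronic energies in the gas phase, counted from the reactant at its lowest located minimum, on geometries from B3LYP-D3(BJ)/def2-SVP. +4.8 kcal/mol: by so much this step's barrier moves from B3LYP-D3(BJ)/def2-SVP, 23.2 kcal/mol, to ωB97M-V/def2-TZVP, 28.0 kcal/mol. For that change the class's median is +5.0 kcal/mol over 329 steps computed alike; eight of ten lie between +4.1 kcal/mol and +6.1 kcal/mol; this step lies inside that span. For a next step of this class computed alike: add the class's median to the barrier at B3LYP-D3(BJ)/def2-SVP and allow for 1.1 kcal/mol: so near the sum came to the barrier at ωB97M-V/def2-TZVP in eight of ten or more of these steps. For this step the sum is 28.2 kcal/mol and the barrier at ωB97M-V/def2-TZVP 28.0 kcal/mol: 0.2 kcal/mol apart, within the allowance.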